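Which bonds have to be made and broken, by their labels, when you read `C[C:4]#[N+:1][CH-:5][C:9](CC#N)=[CH2:6]>>C[C:4]1=[N:1][CH:5]=[C:9](CC#N)[CH2:6]1` from left to right? The step drawn here, read from left to right, is a 1,5-electrocyclisation of a C-vinyl nitrile ylide. You have one new bond to make, C4-C6, and no bond is gone outright. What becomes of the others? C4-N1 drops to a double bond, C9-C6 drops to a single bond, and C5-C9 rises to a double bond. Now look at the left side: an open chain with a positive charge on N1 and a negative charge on C5. What sits at the reacting atoms? C4 carries a methyl group and a triple bond to N1, C5 carries one hydrogen, C9 carries the cyanomethyl group, and C6 is a methylene end with two hydrogens. And the right side? You have an uncharged five-membered ring with one nitrogen in it. C6 is the methylene carbon of that ring, between C4 and C9.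

Electronic energies in the gas phase are used throughout; the two levels differ in how the energy is computed, not in the structures: the geometries are those of B3LYP-D3(BJ)/def2-SVP; reaction energies are differences between the reactant and the product, each at its lowest located minimum. At B3LYP-D3(BJ)/def2-SVP this step's reaction energy is -41.4 kcal/mol; at B3LYP-D3(BJ)/def2-TZVP it is -40.6 kcal/mol; the shift is +0.8 kcal/mol. For this class (99 counted steps), the median shift is +1.2 kcal/mol and eight of ten fall between +0.6 kcal/mol and +1.9 kcal/mol; this step is among those counted and lies inside that span. For a further step of this class, the reaction energy at B3LYP-D3(BJ)/def2-TZVP is estimated as the one at B3LYP-D3(BJ)/def2-SVP plus 1.2 kcal/mol, allowing 0.7 kcal/mol, that span's farthest reach from its median; the margin is on the shift between the two levels alone, not on how accurate either level is. For this step the rule yields -41.4 kcal/mol plus 1.2 kcal/mol, that is -40.2 kcal/mol; the calculation at B3LYP-D3(BJ)/def2-TZVP has -40.6 kcal/mol, 0.4 kcal/mol away, inside the margin. On the same geometries the more reliable ωB97M-V/def2-TZVP gives this step a reaction energy of -51.1 kcal/mol.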